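Start with the groups at the reacting atoms in this reaction: `[CH:2]#[N+:5][NH-:8].CCC[CH:1]=[CH2:3]>>CCC[C@@H:1]1[NH:8][N:5]=[CH:2][CH2:3]1`. As drawn, from left to right, this step is a 1,3-dipolar cycloaddition of a nitrile imine to an alkene. What do you see on the nitrile imine? C2 carries one hydrogen, N5 between them carries the positive charge, and N8 carries one hydrogen and the negative charge. And on the alkene? C3 is a methylene end, and C1 bears one hydrogen and the propyl chain. Which bonds form? Two: C2-C3 joins the carbon end of the nitrile imine to the methylene end, and N8-C1 joins its nitrogen end to the carbon with the chain. C3-C1 drops to a single bond. C2-N5, a triple bond in the reactant, is a double bond in the product, and both formal charges are gone. The product is a five-membered ring whose C1 is a stereocentre as drawn. One level serves throughout, B3LYP-D3(BJ)/def2-SVP, and the energies are electronic; a solvent model enters by single points alone, on the geometries optimised in the gas phase; the zero of every barrier is the separated molecules. This step has a barrier of 4.7 kcal/mol in the gas phase and one of 6.2 kcal/mol in a conductor-like polarizable continuum model of toluene: the change of medium shifts the barrier by +1.5 kcal/mol. Among the steps counted for the class, 217 in all, the median of the shifts is +1.2 kcal/mol, and +0.8 kcal/mol to +1.7 kcal/mol is the span of eight in ten; this step, itself counted, lies within that span. Should a further step of the class come up, the barrier in the conductor-like model of toluene is estimated as the one in the gas phase plus 1.2 kcal/mol; the margin on that is 0.5 kcal/mol, the span's greatest distance from the median; such a margin leaves the continuum model's own error aside. With this step's own numbers the rule reads 4.7 kcal/mol plus 1.2 kcal/mol, or 5.9 kcal/mol; the barrier computed in the conductor-like model of toluene is 6.2 kcal/mol, and that leaves 0.3 kcal/mol, inside the margin; the barrier in the gas phase, left as it is, lies 1.5 kcal/mol from the value computed in the conductor-like model of toluene.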